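Look at the ring you are given, `C[CH:2]1[O:6][CH:9](N)[NH:5]1`, and read what sits on each reacting atom. C2 carries a methyl group and is bonded to both O6 and N5. C9 carries an amino group and is likewise bonded to both O6 and N5. N5 holds one hydrogen. The ring as drawn is made of two carbons, one oxygen and one nitrogen, each carbon flanked by the two heteroatoms.

What has to happen to reach `[H]/[N:5]=[CH:9]\N` and `C[CH:2]=[O:6]`? Two ring bonds go: C2-N5 breaks, and C9-O6 breaks. The two ring bonds that stay take up what is freed: C2-O6 rises to a double bond, and C9-N5 rises to a double bond. The methyl group leaves with the fragment that holds C2 and O6, and the amino group leaves with the fragment that holds C9 and N5. At the saddle point the reacting atoms form a ring of four atoms.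

Now you need an energy, and an energy always belongs to some level. The convention for everything that comes next is this: unless something else is named, an energy here is an electronic energy at B3LYP-D3(BJ)/def2-SVP in the gas phase, and a barrier is counted from the minimum at the reactant end of the path. The saddle point and the minima on both sides of it were optimised at that level, and every other level is a single point on those geometries.

How high is the barrier, and how does the number move when you change the level? For the barrier, the calculation gives this result: with the saddle point and the minima on both sides kept as optimised at B3LYP-D3(BJ)/def2-SVP, the barrier in electronic energy above the minimum at the reactant end of the path in the gas phase comes to 29.1 kcal/mol at M06-2X/def2-TZVP, 27.8 kcal/mol at ωB97M-V/def2-TZVP and 26.5 kcal/mol at B3LYP-D3(BJ)/def2-SVP.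

And where does the path end in energy? At the level of the geometries the calculation gives a reaction energy of -9.0 kcal/mol in electronic energy between the minima at the two ends of the path at B3LYP-D3(BJ)/def2-SVP in the gas phase. The first of the other two levels gives a reaction energy of -5.4 kcal/mol in electronic energy between the minima at the two ends of the path at M06-2X/def2-TZVP//B3LYP-D3(BJ)/def2-SVP in the gas phase. The second gives a reaction energy of -5.2 kcal/mol in electronic energy between the minima at the two ends of the path at ωB97M-V/def2-TZVP//B3LYP-D3(BJ)/def2-SVP in the gas phase.

Last, the barrier shifts against the level of the geometries, in the same order. According to the calculation, going from B3LYP-D3(BJ)/def2-SVP to M06-2X/def2-TZVP//B3LYP-D3(BJ)/def2-SVP, in electronic energy in the gas phase, raises the barrier, counted from the minimum at the reactant end of the path, by 2.6 kcal/mol. For the other functional, going from B3LYP-D3(BJ)/def2-SVP to ωB97M-V/def2-TZVP//B3LYP-D3(BJ)/def2-SVP, in electronic energy in the gas phase, raises the barrier, counted from the minimum at the reactant end of the path, by 1.3 kcal/mol.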